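`C/[N:8]=[N+:4](\C)[N-:3]C(=O)C(F)(F)F.C[C:5]#[C:9]C(F)(F)F`

N8-C9 and N3-C5 are the two bonds to make in `C/[N:8]=[N+:4](\C)[N-:3]C(=O)C(F)(F)F.C[C:5]#[C:9]C(F)(F)F>>C[N:8]1[N:4](C)[N:3](C(=O)C(F)(F)F)[C:5](C)=[C:9]1C(F)(F)F`. The step drawn here, read from left to right, is a 1,3-dipolar cycloaddition of an azimine to an alkyne.

Note to self, partners first. The azimine `C/[N:8]=[N+:4](\C)[N-:3]C(=O)C(F)(F)F` is an open chain of three nitrogens: N8, N4 and N3. N8 carries a methyl group and is joined to N4 by the drawn double bond. N4 carries the second methyl group and the formal positive charge. N3 carries the formal negative charge and the trifluoroacetyl group, attached through its carbonyl carbon. The alkyne `C[C:5]#[C:9]C(F)(F)F` has its triple bond between C5 and C9, with a methyl group on C5 and a trifluoromethyl group on C9.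

Now the pairing as drawn. N8, the methyl-bearing end of the chain, pairs with C9, the carbon with the trifluoromethyl group. N3, the end with the trifluoroacetyl group, pairs with C5, the carbon with the methyl group. Nothing breaks as drawn. N8-N4 drops to a single bond, and C9-C5 drops to a double bond. At the saddle point the reacting atoms N8, N4, N3, C5 and C9 form a ring of five atoms.

The product `C[C:5]1=[C:9](C(F)(F)F)[N:8](C)[N:4](C)[N:3]1C(=O)C(F)(F)F` is a closed ring of five atoms, three nitrogens in a row plus two carbons, held shut by the new bonds N8-C9 and N3-C5, with a double bond between C5 and C9. Both formal charges are gone, and each reacting atom keeps the substituent it brought in.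

Both barriers count from the separated molecules, at B3LYP-D3(BJ)/def2-SVP in the gas phase, with geometries and harmonic frequencies of that level; in this class two molecules meet at the saddle point. Added here is the change in zero-point energy, the energy that a molecule's vibrations keep even at absolute zero. A correction of +1.1 kcal/mol leads from 2.1 kcal/mol in electronic energy to 3.2 kcal/mol with zero-point energy. Over 338 counted reactions of the class: a median of +1.0 kcal/mol, +0.7 kcal/mol to +1.3 kcal/mol for four in five. What to try on a further reaction of the class: add 1.0 kcal/mol, allow a margin of 0.3 kcal/mol; at least four cases in five stayed inside that. Here: 3.1 kcal/mol by the sum, 3.2 kcal/mol by the calculation: 0.1 kcal/mol apart, inside the margin.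

How often such an estimate holds was counted on some computed cases of the class; for further cases it may hold less often.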